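A: Take the step as drawn, `COc1ccccc1[C@@H:1]([O:8][CH:9]=[CH2:3])[C:6]#[C:4]C>>COc1ccccc1[CH:1]=[C:6]=[C:4](C)[CH2:3][CH:9]=[O:8]`. The forecaster pictured a cyclic array of the six atoms O8, C1, C6, C4, C3 and C9.

B: Before we go on, what can be read straight off the drawing?

A: C1 carries the aryl ring with its methoxy group, the alkyne, a hydrogen and O8. C6 is the alkyne carbon joined to C1, and C4 is the alkyne carbon bearing the methyl group. C9 is the vinyl carbon joined to O8, and C3 is the vinyl terminus. O8-C1 breaks and C3-C4 forms, while C9-O8 rises to a double bond and C3-C9 drops to a single bond.

A: As drawn, from left to right, this step is a propargyl Claisen-type [3,3]-sigmatropic rearrangement to an allene. In the computed transition state, the group on the carbon losing its bond to oxygen is pseudo-axial: seen along the breaking bond, it lies nearer than that carbon's hydrogen to the carbon beyond the oxygen; the pseudo-equatorial arrangement was not computed, so this barrier is that of the pseudo-axial arrangement alone and is not shown to be the reaction's lowest.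

B: What did the forecaster make of the substituents, looking only at the structures?

A: The forecaster reasoned that C1 would develop partial positive character as its bond to O8 lengthened. It reasoned that the alkoxy-substituted ring should spread that character and lower the barrier relative to a plain alkyl case.

B: Was anything weighing the other way?

A: The forecaster argued that an alkyne should be a poorer partner than an alkene, since the new bond would form at a linear carbon. That should raise the barrier above the corresponding allyl case. The forecaster concluded that its figure should come from balancing these two effects.

B: And what shape was the saddle point supposed to have?

A: The forecaster expected C3-C4 to be long, since bond formation at the linear carbon should lag. It expected O8-C1 to be clearly stretched but still unbroken. The forecaster concluded that the transition state would be central, roughly midway along the path.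

B: Then let us go to the calculation, and start with the height of the climb.

A: The level is ωB97M-V/def2-TZVP//B3LYP-D3(BJ)/def2-SVP in the gas phase and the energies are given in electronic energy, unless something else is named; a barrier is counted from the minimum at the reactant end of the path. The climb comes out as a barrier of 30.0 kcal/mol in electronic energy above the minimum at the reactant end of the path at ωB97M-V/def2-TZVP//B3LYP-D3(BJ)/def2-SVP in the gas phase. The blind forecast of 26.5 kcal/mol for the barrier in electronic energy above the minimum at the reactant end of the path at ωB97M-V/def2-TZVP//B3LYP-D3(BJ)/def2-SVP in the gas phase lies 3.5 kcal/mol under the calculated value.

B: What lies on the far side of the saddle point?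

A: Beyond it comes a reaction energy of -22.4 kcal/mol in electronic energy between the minima at the two ends of the path at ωB97M-V/def2-TZVP//B3LYP-D3(BJ)/def2-SVP in the gas phase.

B: Now the geometry, one bond at a time. Take the bond to oxygen.

A: This bond begins as O8-C1 measuring 1.44 Å at the reactant end of the path. The optimised structure then has O8-C1 measuring 1.97 Å at the transition state. The forecast of 1.95 Å for O8-C1 is 0.02 Å shorter than the calculated value and counts as a hit.

B: And the new carbon-carbon bond?

A: The reference is C3-C4 measuring 1.52 Å at the product end of the path. Against that stands C3-C4 measuring 2.46 Å at the transition state. The forecast of 2.25 Å for C3-C4 is 0.21 Å shorter than the calculated value.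

B: What motion does the saddle point carry?

A: The calculation has a single imaginary frequency of 351i cm-1. C3-C4 makes up 56% of the stretching of the two forming and breaking bonds in the imaginary mode, and O8-C1 makes up 44% of the stretching of the two forming and breaking bonds in the imaginary mode.

B: Now the bonding itself, and the electrons on the oxygen.

A: The charges are IAO charges and the bond orders are of Wiberg's kind, in the IAO basis, at B3LYP-D3(BJ)/def2-SVP. The oxygen appears as O8 with a charge of -0.33 e at the reactant end of the path, and then as O8 with a charge of -0.43 e at the transition state. The two bonds named in the drawing come in with a bond order of 0.21 for C3-C4 and a bond order of 0.38 for O8-C1.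

B: What of the other bonds in the ring?

A: The two that gain order stand at a bond order of 1.39 for C9-O8 and a bond order of 1.32 for C1-C6. The two that give up order stand at a bond order of 1.56 for C3-C9 and a bond order of 2.47 for C6-C4.

B: How far along are the two main bonds, then?

A: C3-C4 has made 22% of its change in bond order, and O8-C1 has made 59% of its change in bond order. The two forming and breaking bonds have made 40% of their change in bond order on average. Along the path O8-C1 changes before C3-C4.

B: Where does all this put the saddle point on the path?

A: The calculation reports a synchronicity of 0.54 at the transition state. The path has a single stage. The blind forecast that the transition state would be central holds: the saddle point is central.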